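`C[C:4]#[N+:1][O-:5].C[C@@H](Br)[CH:8]=[O:2]`

Study note, groups first: a methyl group sits on C4 of the nitrile oxide, and next to C8 of the aldehyde stands a carbon carrying bromine, a methyl group and a hydrogen, drawn as a stereocentre. The reaction as drawn: `C[C:4]#[N+:1][O-:5].C[C@@H](Br)[CH:8]=[O:2]>>C[C@@H](Br)[C@H:8]1[O:5][N:1]=[C:4](C)[O:2]1`. As drawn, from left to right, this step is a 1,3-dipolar cycloaddition of a nitrile oxide to a carbonyl group. On the left are two molecules. One is acetonitrile oxide, `C[C:4]#[N+:1][O-:5]`, with C4 triple-bonded to N1, a formal positive charge on N1 and a formal negative charge on O5. The other is the aldehyde, `C[C@@H](Br)[CH:8]=[O:2]`, whose C8 carries one hydrogen and a double bond to O2. On the right is one neutral molecule, `C[C:4]1=[N:1][O:5][C@H:8]([C@@H](C)Br)[O:2]1`, with a five-membered ring of C8, O5, N1, C4 and O2. New on the product side are C4-O2 and O5-C8. No bond is gone outright. The triple bond C4-N1 is drawn as a double bond in the ring, and O2-C8 drops to a single bond. C8 now carries both O2 and O5 and is drawn as a stereocentre. The geometries come from B3LYP-D3(BJ)/def2-SVP and stay the same at both levels; each reaction energy is taken between the separate, relaxed molecules of the two sides; all energies are electronic energies in the gas phase. This step's reaction energy is -40.3 kcal/mol at M06-2X/def2-TZVP and -42.6 kcal/mol at ωB97M-V/def2-TZVP: the reaction energy shifts by -2.3 kcal/mol. Among the 73 steps counted for this class, the shift has a median of -2.1 kcal/mol, eight of ten from -2.7 kcal/mol to -1.2 kcal/mol; among those counted, this step lies inside that span. Given a further step of the class, take 2.1 kcal/mol off the value at M06-2X/def2-TZVP, and the result estimates that step's reaction energy at ωB97M-V/def2-TZVP; 0.9 kcal/mol is the margin, as far as that span reaches from the median; the margin is on the shift between the two levels alone, not on how accurate either level is. Applied to this step, the rule turns -40.3 kcal/mol into -42.4 kcal/mol (less 2.1 kcal/mol); the value computed at ωB97M-V/def2-TZVP is -42.6 kcal/mol, 0.2 kcal/mol away, inside the margin.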